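You ask what happens when `C[Si](C)(C)C[N:5]1[CH2:7][CH2:1][C:2]1=O>>C[Si](C)(C)C[N:5]=[C:2]=O.[CH2:7]=[CH2:1]` runs from left to right: how high is the barrier, how far do the ring bonds stretch, and what does the transition state look like?

The forecaster thought first of a four-membered ring splitting across two opposite bonds. This forecaster saw the structures alone, so let us read them slowly before we follow its reasoning.

The reactant holds a four-membered ring. Going round it, N5 is bonded to C2, C2 to C1, C1 to C7, and C7 back to N5. C2 carries the carbonyl oxygen, N5 carries the trimethylsilylmethyl group, and C1 and C7 are the two methylene carbons. Two ring bonds break, C1-C2 and C7-N5. C1-C7 rises to a double bond in the alkene `C=C`. N5-C2 rises to a double bond in the isocyanate `C[Si](C)(C)CN=C=O`, which keeps the carbonyl oxygen and the trimethylsilylmethyl group.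

The step drawn here, read from left to right, is a [2+2] cycloreversion of a beta-lactam to an alkene and an isocyanate.

Now follow the reasoning from there. The forecaster reasoned that the carbonyl on C2 should make the two ring bonds stretch unequally. The forecaster thought a cut at C1-C2 would leave C2 bonded to both the oxygen and the nitrogen in a well stabilized acyl fragment. The forecaster expected C1-C2 to be stretched further than C7-N5, and it reasoned that the nitrogen lone pair would still hold C7 until the isocyanate character matured.

On the height of the climb, the forecaster judged that the stabilized isocyanate among the products should make this step easier than cleaving cyclobutane. It reasoned that two single bonds breaking with weak new bonding at the saddle point should still keep the barrier up. The forecaster pictured both ring bonds well stretched and the new pi bonds partly formed at the saddle point. It concluded that the transition state would be central.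

Now to the calculation, and to the geometry before any energy. Start at the carbonyl corner of the ring, with C1-C2 measuring 1.54 Å at the reactant end of the path. The calculation then has C1-C2 measuring 1.95 Å at the transition state. The forecast of 2.15 Å for C1-C2 came out 0.20 Å too long.

Turn to the opposite side of the ring, which starts from C7-N5 measuring 1.47 Å at the reactant end of the path. Next comes C7-N5 measuring 2.23 Å at the transition state. The forecast of 1.98 Å for C7-N5 came out 0.25 Å too short.

How high is the climb to that geometry? Here we need the convention for energies: barriers are counted from the minimum at the reactant end of the path; unless something else is named they are given in free energy (low modes after Grimme, 1 atm), in the gas phase, at M06-2X/def2-TZVP//B3LYP-D3(BJ)/def2-SVP. For the whole step the calculation has an 8.7 kcal/mol reaction energy in free energy (low modes after Grimme, 1 atm) between the minima at the two ends of the path at M06-2X/def2-TZVP//B3LYP-D3(BJ)/def2-SVP in the gas phase. The climb itself comes out as a barrier of 58.2 kcal/mol in free energy (low modes after Grimme, 1 atm) above the minimum at the reactant end of the path at M06-2X/def2-TZVP//B3LYP-D3(BJ)/def2-SVP in the gas phase. The blind forecast of 48.0 kcal/mol for the barrier in free energy (low modes after Grimme, 1 atm) above the minimum at the reactant end of the path at M06-2X/def2-TZVP//B3LYP-D3(BJ)/def2-SVP in the gas phase came out 10.2 kcal/mol too low.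

That leaves the look of the transition state. By bond order is meant the Wiberg bond order in the IAO basis, by charge the IAO charge, at B3LYP-D3(BJ)/def2-SVP. The breaking bonds show a bond order of 0.41 for C1-C2 at the transition state and a bond order of 0.22 for C7-N5. The other pair of changing bonds shows a bond order of 1.44 for C1-C7 and a bond order of 1.59 for N5-C2. C1-C2 has made 56% of its change in bond order, and C7-N5 has made 77% of its change in bond order. On average the two breaking bonds stand at 67% of their change in bond order. The blind forecast that the transition state would be central does not hold: the transition state is late.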